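Start with the bonds that have to be made and broken, and read them off the labelled reaction: `Clc1ccc([N:6]=[N+:4]=[N-:2])cc1.CO/[CH:7]=[CH:1]/C#N>>CO[C@H:7]1[N:2]=[N:4][N:6](c2ccc(Cl)cc2)[C@@H:1]1C#N`. Which atoms meet? N6, which carries the chlorophenyl ring, meets C1, which carries the cyano group. N2, the terminal nitrogen, meets C7, which carries the methoxy group. N6-C1 forms, and N2-C7 forms. What gets broken? No bond comes apart completely: C1-C7 drops to a single bond, and N6-N4 drops to a single bond. Walk around C1, C7, N2, N4 and N6 in the product and you count a ring of five atoms. The step drawn here, read from left to right, is a 1,3-dipolar cycloaddition of an azide to an alkene.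

What is open for you now? How high is the barrier of this step? And when somebody quotes "the barrier", which number is meant, given that one saddle point carries several? Does the kind of energy move it? Does the level of theory? Does the medium?

We need a convention to begin with: unless something else is named, barriers are counted from the separated molecules and given in electronic energy, in the gas phase, at ωB97M-V/def2-TZVP//B3LYP-D3(BJ)/def2-SVP. On that footing the calculation gives a barrier that comes to 25.5 kcal/mol above the separated molecules, in electronic energy at ωB97M-V/def2-TZVP//B3LYP-D3(BJ)/def2-SVP in the gas phase. Keep that number in mind as you walk from one kind of energy to the next. What happens with the zero-point energy? You land on a barrier that comes to 25.7 kcal/mol above the separated molecules, in electronic energy with zero-point energy at ωB97M-V/def2-TZVP//B3LYP-D3(BJ)/def2-SVP in the gas phase. The enthalpy comes next, with a barrier that comes to 25.4 kcal/mol above the separated molecules, in enthalpy at ωB97M-V/def2-TZVP//B3LYP-D3(BJ)/def2-SVP in the gas phase.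

The next quantity is the one that enters the rate constant in transition-state theory, the height of the saddle point at a given temperature. Here you meet a barrier that comes to 38.0 kcal/mol above the separated molecules, in free energy (harmonic, 1 atm) at ωB97M-V/def2-TZVP//B3LYP-D3(BJ)/def2-SVP in the gas phase. What about the low modes? Their treatment brings you to a barrier that comes to 39.3 kcal/mol above the separated molecules, in free energy (low modes after Grimme, 1 atm) at ωB97M-V/def2-TZVP//B3LYP-D3(BJ)/def2-SVP in the gas phase. And the standard state? Moving it gives a barrier that comes to 36.1 kcal/mol above the separated molecules, in free energy (harmonic, 1 M) at ωB97M-V/def2-TZVP//B3LYP-D3(BJ)/def2-SVP in the gas phase. With the low modes treated the other way, the same move leaves you at a barrier that comes to 37.4 kcal/mol above the separated molecules, in free energy (low modes after Grimme, 1 M) at ωB97M-V/def2-TZVP//B3LYP-D3(BJ)/def2-SVP in the gas phase.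

Now keep the geometries and change the method of the energy alone. Set side by side, the barrier in electronic energy above the separated molecules in the gas phase, always with the saddle point and the minima on both sides as optimised at B3LYP-D3(BJ)/def2-SVP, comes to 19.7 kcal/mol at B3LYP-D3(BJ)/def2-SVP, 23.0 kcal/mol at B3LYP-D3(BJ)/def2-TZVP, 24.2 kcal/mol at ωB97X-D/def2-SVP and 25.5 kcal/mol at ωB97M-V/def2-TZVP. Look at the basis: in electronic energy in the gas phase, the change from B3LYP-D3(BJ)/def2-SVP to B3LYP-D3(BJ)/def2-TZVP//B3LYP-D3(BJ)/def2-SVP raises the barrier, counted from the separated molecules, by 3.3 kcal/mol. Then look at the functional: in electronic energy in the gas phase, the change from B3LYP-D3(BJ)/def2-SVP to ωB97X-D/def2-SVP//B3LYP-D3(BJ)/def2-SVP raises the barrier, counted from the separated molecules, by 4.5 kcal/mol.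

What of the medium? Take acetonitrile: going from the gas phase to a conductor-like polarizable continuum model of acetonitrile at B3LYP-D3(BJ)/def2-SVP, in electronic energy, raises the barrier, counted from the separated molecules, by 2.7 kcal/mol. With the second model, going from the gas phase to the SMD (solvation model based on density) continuum model of acetonitrile at B3LYP-D3(BJ)/def2-SVP, in electronic energy, raises the barrier, counted from the separated molecules, by 1.3 kcal/mol. Turn to toluene: going from the gas phase to a conductor-like polarizable continuum model of toluene at B3LYP-D3(BJ)/def2-SVP, in electronic energy, raises the barrier, counted from the separated molecules, by 1.4 kcal/mol. With its second model, going from the gas phase to the SMD (solvation model based on density) continuum model of toluene at B3LYP-D3(BJ)/def2-SVP, in electronic energy, moves the barrier, counted from the separated molecules, by 0.2 kcal/mol: the two values count as about the same.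

Where does the step lead? It shows a reaction energy of -10.6 kcal/mol between the minima at the two ends of the path, in electronic energy at B3LYP-D3(BJ)/def2-SVP in the gas phase. It ends with a reaction energy of -16.9 kcal/mol between the minima at the two ends of the path, in electronic energy at ωB97M-V/def2-TZVP//B3LYP-D3(BJ)/def2-SVP in the gas phase.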